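Question: which bonds change in the step `CC(C)/[C:9](=[CH:10]/[CH-:1][N+:8](C)=[CH2:4])[CH3:3]>>CC(C)[C:9](/[CH:10]=[CH:1]\[N:8](C)[CH3:4])=[CH2:3]`, and what margin belongs on a further step of its class?

C3 is a methyl carbon on C9, and H3 is one of its hydrogens. C9 also bears an isopropyl group and is double-bonded to C10. C4 is a methylene carbon, double-bonded to N8, and N8 also bears a methyl group and C1. C10 and C1 each carry one hydrogen. As drawn, from left to right, this step is a [1,6] shift of hydrogen from a methyl group, cis to the dipole on the far carbon of the vinyl group, to the methylene end of a vinyl azomethine ylide, giving an N-methyl-1-aminodiene.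

The reactant is an open-chain ylide: N8 bears the formal positive charge, C1 the formal negative charge, and the chain of reacting atoms runs C3, C9, C10, C1, N8, C4. The product is an uncharged aminodiene, with no formal charge on C1 or N8. On the product side C4-H3 is new and C3-H3 is gone: H3 passes from C3 to C4. C3 is now a methylene carbon, and C4 is a methyl carbon, one of two methyl groups on N8. C3-C9 rises to a double bond, C9-C10 drops to a single bond, C10-C1 rises to a double bond, and N8-C4 drops to a single bond. The diene spans C3, C9, C10 and C1, and N8 stands on its C1 end.

By reaction energy is meant the difference between the reactant and the product, each at its lowest located minimum; all energies are electronic energies in the gas phase; both levels are run on one set of geometries, from B3LYP-D3(BJ)/def2-SVP. This step's reaction energy reads -23.7 kcal/mol at M06-2X/def2-TZVP and -26.0 kcal/mol at ωB97M-V/def2-TZVP; the shift is -2.3 kcal/mol. Within the class, over 127 counted steps, the median shift is -1.7 kcal/mol, with eight of ten between -2.6 kcal/mol and -1.0 kcal/mol; not among those counted, this step lies inside that span. For a further step of this class, take 1.7 kcal/mol off its reaction energy at M06-2X/def2-TZVP to estimate the one at ωB97M-V/def2-TZVP; 0.9 kcal/mol is the margin (how far that span reaches from its median); the margin is on the shift between the two levels alone, not on how accurate either level is; the margin, 0.9 kcal/mol, is more than half of the median's 1.7 kcal/mol: the rule tells which way the reaction energy shifts rather than by how much. For this step the rule yields -23.7 kcal/mol less 1.7 kcal/mol, that is -25.4 kcal/mol; at ωB97M-V/def2-TZVP the calculation gives -26.0 kcal/mol; the two values lie 0.6 kcal/mol apart, inside the margin; if the 1.7 kcal/mol is left out, the gap comes to 2.3 kcal/mol.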